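`Fc1c(F)c(F)c([C:5]2=[CH:2][C@@H:9]3[CH:4]=[CH:6][C@H:7]2[CH2:11][CH2:10]3)c(F)c1F`

On the reacting carbons of this molecule sits one group beyond hydrogen, a pentafluorophenyl ring on C5: `Fc1c(F)c(F)c([C:5]2=[CH:2][C@@H:9]3[CH:4]=[CH:6][C@H:7]2[CH2:11][CH2:10]3)c(F)c1F>>Fc1c(F)c(F)c(-[c:5]2[cH:2][cH:9][cH:4][cH:6][cH:7]2)c(F)c1F.[CH2:11]=[CH2:10]`. As drawn, from left to right, this step is a retro-Diels-Alder loss of an alkene from a bicyclooctadiene to an arene.

The five fluorines stand on five carbons of that aryl ring, and its sixth carbon is the one bonded to C5. C5 itself holds this ring, a double bond to C2 and a single bond to C7. C2 carries one hydrogen. The frame of the left-hand molecule has two bridgehead carbons, C9 and C7, each with one hydrogen. Three bridges of two carbons each run between them. The first is C2 and C5, with the aryl group on C5. The second is C4 and C6, a double bond with one hydrogen on each end. The third is C10 and C11, a saturated bridge of two methylene groups. The first two bridges and the bridgeheads make up a six-membered ring of C5, C2, C9, C4, C6 and C7, and the saturated bridge spans that ring from C9 to C7.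

Two bonds break: C9-C10 and C7-C11, the links of the saturated bridge to the bridgeheads. C11-C10 rises to a double bond, and these two carbons come off as ethylene. Inside the six-membered ring, C9-C2, C9-C4, C5-C7 and C7-C6, drawn as single bonds on the left, gain double-bond character. C2-C5 and C4-C6, drawn as double bonds on the left, become bonds of the arene. The new benzene ring bears the pentafluorophenyl ring at C5 and one hydrogen on each of its other five carbons.

Both barriers count from the reactant at its lowest located minimum, at B3LYP-D3(BJ)/def2-SVP in the gas phase, with geometries and harmonic frequencies of that level; in this class one molecule passes through the saddle point. The energy that vibrations keep at absolute zero, the zero-point energy, differs between starting point and saddle point: that difference is added. This reaction's barrier: 29.7 kcal/mol in electronic energy, 26.9 kcal/mol with zero-point energy; the correction is -2.8 kcal/mol. Four in five of 113 counted reactions of the class show a correction from -3.0 kcal/mol to -2.5 kcal/mol, median -2.7 kcal/mol. What to try on a further reaction of the class: take off 2.7 kcal/mol, allow a margin of 0.3 kcal/mol; at least four cases in five stayed inside that. What the median correction gives here, 27.0 kcal/mol, misses the computed 26.9 kcal/mol by 0.1 kcal/mol: inside the margin.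

How often such an estimate holds was counted on some computed cases of the class; for further cases it may hold less often.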